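How far along its path does the saddle point of this azide and alkyne step lie, and does the step go with others of its kind?

Let us take it slowly and start with the drawing, `O=S(=O)(c1ccccc1)[N:4]=[N+:8]=[N-:2].CC(=O)[C:3]#[CH:5]>>CC(=O)[c:3]1[n:4](S(=O)(=O)c2ccccc2)[n:8][n:2][cH:5]1`, reading off what sits on the reacting atoms. In the azide `[N-:2]=[N+:8]=[N:4]S(=O)(=O)c1ccccc1`, the three nitrogens form a chain: N4, then N8, then N2. N4 is the nitrogen tied to the sulfonyl group, whose sulfur also carries two oxygens and a phenyl ring. N8, in the middle of the chain, carries the formal positive charge, and N2, at the open end, carries the formal negative charge; neither bears a group of its own. In the alkyne `[CH:5]#[C:3]C(C)=O`, the triple bond joins C3 and C5. C3 bears the acetyl group, with the carbonyl carbon bonded directly to it, and C5 is the terminal carbon, bearing one hydrogen.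

The step drawn here, read from left to right, is a 1,3-dipolar cycloaddition of an azide to an alkyne.

Now the account of the bonds. Two bonds form in this step, N4-C3 and N2-C5. N4-C3 joins the nitrogen with the sulfonyl group to the carbon with the acetyl group, and N2-C5 joins the open end of the azide to the carbon with the hydrogen. No drawn bond breaks. Three bonds stay in place and change their drawn order: C3-C5 is triple in the alkyne and ends as an aromatic ring bond, and N4-N8 and N8-N2 are double as drawn in the azide and end as aromatic ring bonds as well. The product `CC(=O)[c:3]1[cH:5][n:2][n:8][n:4]1S(=O)(=O)c1ccccc1` holds a five-membered ring of three nitrogens and two carbons. Read along that ring, the atoms run C3, N4, N8, N2, C5, and C5 is bonded back to C3. The acetyl group stays on C3 and the sulfonyl group stays on N4, which makes these two groups neighbours on the ring, while C5 keeps its hydrogen. The formal charges on N8 and N2 are gone as drawn.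

At B3LYP-D3(BJ)/def2-SVP in the gas phase: electronic energies, counted from the complex of the two partners; a bond's progress is the share made of its change in Wiberg bond order between the path's two ends. 17.7 kcal/mol up to the saddle point, -58.9 kcal/mol from end to end of the path. The saddle point in numbers: N4-C3 2.24 Å (bond order 0.25) and N2-C5 2.07 Å (bond order 0.36). At the saddle point the two forming bonds have come 23% of their way on the mean; its class, 153 steps computed alike, has a median of 22%, with eight of ten from 21% to 24%: this step lies at the upper edge of that span, within a point of its end. Of these steps the half with a reaction energy of -66.5 kcal/mol or under has its saddle points at a median of 21%, the other half at 22%: within a point of each other: in this class the two halves do not part; this step is of the less downhill half. Three classes, computed alike and ordered by their median reaction energies, each with that median and, behind it, the median of how far the bonds have come at its saddle points: this step's class, 153 steps: -66.5 kcal/mol, 22%; a hetero-Diels-Alder reaction of a heterodiene with an alkene, 153 steps: -28.7 kcal/mol, 36%; a sulfoxide syn elimination, 34 steps: +1.1 kcal/mol, 50%. A next step of this step's class has 2 points to allow for around the class's median: eight of ten or more of its steps keep within that. At the more reliable ωB97M-V/def2-TZVP the median reaction energy for the sulfoxide syn elimination would be about +10 kcal/mol in place of +1.1 kcal/mol.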